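In the step `c1cc([C@@H]2CN=NN2c2cc[c:4]([I:1])cc2)ccn1.[Cu:3]<-1([N:2]2C(CCC2)=O)<-[n]2c(cccc2)-c2cccc[n]12>>[Cu:3]<-1([c:4]2ccc(N3N=NC[C@H]3c3ccncc3)cc2)(<-[n]2ccccc2-c2cccc[n]12)([N:2]1C(CCC1)=O)[I:1]`, by the drawing, Cu3-C4 and Cu3-I1 form, and C4-I1 breaks. As drawn, the step is an oxidative addition of an aryl halide to a neutral copper complex. In the starting complex Cu3 bears bipyridine and a deprotonated pyrrolidinone. Bipyridine holds the metal through the nitrogen of each of its two pyridine rings, and the pyrrolidinone, a five-membered lactam, holds it through its ring nitrogen N2. The aryl ring carries iodine I1 on C4. At the para carbon it carries a five-membered ring with three nitrogens in a row, and a pyridine ring sits on the stereogenic carbon of that ring. These outer rings stay out of the drawn changes, and the stereogenic carbon keeps its substituents. In the final form, Cu3 holds C4, I1, N2 and both bipyridine nitrogens. The neural network potential OrbMol v2 produced both geometries and energies. The drawing leaves several matters open.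

How do the partners stand to each other in the starting form? At the start the two molecules make up one complex. At the start the aryl halide lies beside the complex and is not bound to Cu3, so the barrier holds its whole approach. Which spin state do the calculations treat? All three points were computed with paired spins, as a singlet. What becomes of the bond between the aryl carbon and iodine along the path? C4-I1 runs from 2.09 Å through 2.44 Å at the top of the barrier to 3.02 Å. How far have the new bonds formed at the top of the barrier? At the top of the barrier Cu3-C4 is 2.04 Å, in the final form 1.91 Å. At the top of the barrier Cu3-I1 is 2.52 Å, in the final form 2.48 Å. What happens to the bond from the metal to the lactam? Cu3-N2 is 1.98 Å at the top of the barrier and 1.90 Å in the final form. How do the angles at the metal open or close? The angle C4-Cu3-I1 is 64° at the top of the barrier and 86° in the final form. At the top of the barrier the angle N2-Cu3-C4 is 95°, in the final form 84°.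

What does the path cost in energy? OrbMol v2 imitates ωB97M-V/def2-TZVPD; a small network taught at this level on similar steps corrected the electronic energies. Zero-point energy is left out of the electronic energies. Barriers are counted from the first minimum, in gas-phase electronic energy. The path from the first minimum to the top carries a barrier that comes to 24.6 kcal/mol. The start is one located arrangement of the partners, in one conformer, which need not be the lowest. The second minimum sits 19.9 kcal/mol above the first. The final form has a return barrier of 4.7 kcal/mol. At the end of this step one nitrogen of the chelating ligand is held only loosely by copper.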